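I start with what is drawn. One partner is the acetate anion `C[C:2](=O)[O-:6]`. Its negative charge is written on O6, and O6 is bonded to the carboxyl carbon C2. The other partner is `COC(=O)[CH2:1][Br:8]`. Its C1 is a methylene carbon. It bears two hydrogens, Br8, and the carbonyl carbon of a methyl ester group. The products are `COC(=O)[CH2:1][O:6][C:2](C)=O` and `[Br-:8]`. So one bond is made and one is given up. O6-C1 forms. C1-Br8 breaks. The bromine leaves as an anion.

How high should the climb be? The forecaster pictured a substitution in a single motion from the side opposite the bromine. It reasoned that a primary carbon with two hydrogens would leave that side open. The forecaster argued that the neighbouring carbonyl should stabilise the crowded carbon on the way over. Bromide was thought to be a leaving group that departs easily and sits well in a polar medium. The forecaster judged that acetate, with its charge spread over two oxygens, would push the barrier up somewhat. It reasoned that counting from the complex should add something as well, since the complex would lie below the free partners. For the reaction energy, the forecaster reasoned that the new carbon-oxygen bond should be stronger than the carbon-bromine bond given up. It thought that the charge would be about equally well housed at either end.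

Now I need a convention. I fix it here: what follows is electronic energy at ωB97M-V/def2-TZVP on geometries from B3LYP-D3(BJ)/ma-def2-SVP (with p functions on hydrogen) in a conductor-like polarizable continuum model of acetonitrile wherever nothing else is named, with each barrier counted from the complex of the two partners; the geometries were optimised in that medium too. For the climb over the saddle point the calculation gives a 12.1 kcal/mol barrier in electronic energy above the complex of the two partners at ωB97M-V/def2-TZVP//B3LYP-D3(BJ)/ma-def2-SVP (with p functions on hydrogen) in a conductor-like polarizable continuum model of acetonitrile. On the height, the blind forecast of 15.0 kcal/mol for the barrier in electronic energy above the complex of the two partners at ωB97M-V/def2-TZVP//B3LYP-D3(BJ)/ma-def2-SVP (with p functions on hydrogen) in a conductor-like polarizable continuum model of acetonitrile was 2.9 kcal/mol too high. The blind forecast of -14.0 kcal/mol for the reaction energy in electronic energy between the minima at the two ends of the path at ωB97M-V/def2-TZVP//B3LYP-D3(BJ)/ma-def2-SVP (with p functions on hydrogen) in a conductor-like polarizable continuum model of acetonitrile was 11.5 kcal/mol too high.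

Next I change the kind of energy, one step at a time. With zero-point energy I have an 11.9 kcal/mol barrier in electronic energy with zero-point energy above the complex of the two partners at ωB97M-V/def2-TZVP//B3LYP-D3(BJ)/ma-def2-SVP (with p functions on hydrogen) in a conductor-like polarizable continuum model of acetonitrile. Then comes an 11.4 kcal/mol barrier in enthalpy above the complex of the two partners at ωB97M-V/def2-TZVP//B3LYP-D3(BJ)/ma-def2-SVP (with p functions on hydrogen) in a conductor-like polarizable continuum model of acetonitrile. The harmonic free energy brings a 14.1 kcal/mol barrier in free energy (harmonic, 1 atm) above the complex of the two partners at ωB97M-V/def2-TZVP//B3LYP-D3(BJ)/ma-def2-SVP (with p functions on hydrogen) in a conductor-like polarizable continuum model of acetonitrile. Treating the low modes differently, I get a 12.9 kcal/mol barrier in free energy (low modes after Grimme, 1 atm) above the complex of the two partners at ωB97M-V/def2-TZVP//B3LYP-D3(BJ)/ma-def2-SVP (with p functions on hydrogen) in a conductor-like polarizable continuum model of acetonitrile.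

The standard state of a free energy for dissolved species is the reference concentration at which every species is counted, in place of a reference gas pressure. At that state the computed value is a 14.1 kcal/mol barrier in free energy (harmonic, 1 M) above the complex of the two partners at ωB97M-V/def2-TZVP//B3LYP-D3(BJ)/ma-def2-SVP (with p functions on hydrogen) in a conductor-like polarizable continuum model of acetonitrile.

Now I keep the geometries and change the level: with the saddle point and the minima on both sides kept as optimised at B3LYP-D3(BJ)/ma-def2-SVP (with p functions on hydrogen), the barrier in electronic energy above the complex of the two partners in a conductor-like polarizable continuum model of acetonitrile comes to 8.1 kcal/mol at B3LYP-D3(BJ)/ma-def2-SVP (with p functions on hydrogen), 7.3 kcal/mol at B3LYP-D3(BJ)/def2-TZVP, 9.4 kcal/mol at PBE0-D3(BJ)/def2-TZVP and 12.1 kcal/mol at ωB97M-V/def2-TZVP.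

The medium is what remains. For dichloromethane, going from the gas phase to a conductor-like polarizable continuum model of dichloromethane at B3LYP-D3(BJ)/ma-def2-SVP (with p functions on hydrogen), both on the geometries optimised in a conductor-like polarizable continuum model of acetonitrile, in electronic energy, raises the barrier, counted from the complex of the two partners, by 3.8 kcal/mol. For acetonitrile, going from the gas phase to a conductor-like polarizable continuum model of acetonitrile at B3LYP-D3(BJ)/ma-def2-SVP (with p functions on hydrogen), both on the geometries optimised in a conductor-like polarizable continuum model of acetonitrile, in electronic energy, raises the barrier, counted from the complex of the two partners, by 4.2 kcal/mol. For water, going from the gas phase to a conductor-like polarizable continuum model of water at B3LYP-D3(BJ)/ma-def2-SVP (with p functions on hydrogen), both on the geometries optimised in a conductor-like polarizable continuum model of acetonitrile, in electronic energy, raises the barrier, counted from the complex of the two partners, by 4.3 kcal/mol.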